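We start at the reactant end of the path, where every bond stands as drawn: `C[S:2](C)=O.COc1ccc([C:4](=[O:1])[O:9][OH:8])cc1>>C[S:2](C)(=O)=[O:8].COc1ccc([C:4]([OH:1])=[O:9])cc1`. The step drawn here, read from left to right, is an oxidation of a sulfoxide to a sulfone by a peracid. On the left of the arrow, S2 carries two methyl groups and one oxygen. Its partner holds a six-membered ring with a methoxy group on one carbon and C4 on the carbon opposite. C4 is double-bonded to O1 and single-bonded to O9; O9 is joined to O8, and O8 carries H8. On the right of the arrow, S2 carries two methyl groups and two oxygens, the new one being O8. O1 now carries the former H8 and is single-bonded to C4, and O9 is double-bonded to C4.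

Setting the two sides against each other, we see that S2-O8 forms and H8-O1 forms, and that O8-H8 breaks and O8-O9 breaks. C4-O1 drops to a single bond, and O9-C4 rises to a double bond. So two bonds form and two break. O8 stands in three of those four, and H8 stands in two. What stays open on our board is the place of the transition state and the order of these changes.

For the numbers we now need, barriers are counted from the complex of the two partners; unless something else is named they are given in electronic energy, in the gas phase, at B3LYP-D3(BJ)/def2-SVP. The bond orders are of Wiberg's kind, in the IAO basis.

Where on the path does the transition state lie? The transition state comes at 42% of the stretch of the path in which the bonds change. Let us read S2, O8, O9 and H8 at that saddle point. 42% into the stretch of the path in which the bonds change, the electronic energy at B3LYP-D3(BJ)/def2-SVP in the gas phase stands at 13.8 kcal/mol above the complex of the two partners; S2-O8 is 2.09 Å long (bond order 0.35), H8-O1 is 1.63 Å long (0.15), O8-H8 is 1.01 Å long (0.71), O8-O9 is 1.80 Å long (0.51). The climb, as the calculation has it, comes out as a barrier of 13.8 kcal/mol in electronic energy above the complex of the two partners at B3LYP-D3(BJ)/def2-SVP in the gas phase. Beside it we write a barrier of 21.9 kcal/mol in electronic energy above the complex of the two partners at ωB97M-V/def2-TZVP//B3LYP-D3(BJ)/def2-SVP in the gas phase.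

How far have the bonds come at this saddle point? Judged by how far the bond changes have come at the transition state, 25% on average (under 40% early, over 60% late), the transition state is early; the per cent of the stretch says where it lies on the way, which is another measure. Of O8-O9 and S2-O8, which has come further there? O8-O9 is further along than S2-O8 at the transition state. And O8-O9 against O8-H8? O8-O9 is further along than O8-H8 at the transition state.

Do the bonds change together or one after the other? Along the path O8-O9 changes before S2-O8, and along the path S2-O8 changes before H8-O1. Along the path H8-O1 and O8-H8 change together. On the board we mark that O8-O9 reaches half of its change at 44% of the stretch of the path in which the bonds change, that S2-O8 reaches half of its change at 62% of that stretch, and that H8-O1 reaches half of its change at 85% of that stretch. The path runs in one stage.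

Now our eyes go to H8 and to O9. 75% into the stretch of the path in which the bonds change, the electronic energy at B3LYP-D3(BJ)/def2-SVP in the gas phase stands at 5.6 kcal/mol above the complex of the two partners; S2-O8 is 1.80 Å long (bond order 0.69), H8-O1 is 1.51 Å long (0.26), O8-H8 is 1.09 Å long (0.60), O8-O9 is 2.10 Å long (0.18). The point at 75% of that stretch is not the path's end: its energy stands 72.4 kcal/mol above the minimum at the product end of the path. The path carries a reaction energy of -66.8 kcal/mol in electronic energy between the minima at the two ends of the path at B3LYP-D3(BJ)/def2-SVP in the gas phase. Oxidised sulfur needs a larger basis than def2-SVP. B3LYP-D3(BJ)/def2-SVP puts this step's reaction energy too high: on the same geometries ωB97M-V/def2-TZVP gives -81.1 kcal/mol.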